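`O=[C:2]=[CH:6]Cl.O=[C:7]=[CH:4]C(F)(F)F`

A chlorine atom sits on C6 and a trifluoromethyl group sits on C4, and each of these two carbons also carries one hydrogen. In chloroketene, `O=[C:2]=[CH:6]Cl`, C6 is doubly bonded to C2, and C2 is doubly bonded to its oxygen. C2 carries no substituent of its own, and the chlorine stands next to it, on the neighbouring carbon. Trifluoromethylketene, `O=[C:7]=[CH:4]C(F)(F)F`, is built alike: C4 is doubly bonded to C7, C7 is doubly bonded to its oxygen, and the trifluoromethyl group stands on C4, next to C7. The three fluorines sit on the carbon of that group, which is joined to C4 by a single bond.

As drawn, the reaction is `O=[C:2]=[CH:6]Cl.O=[C:7]=[CH:4]C(F)(F)F>>O=[C:2]1[C@H:6](Cl)[C:7](=O)[C@H:4]1C(F)(F)F`. The new bond C6-C7 forms between the chlorine-bearing carbon of one molecule and the carbonyl carbon of the other. The new bond C2-C4 forms between the other carbonyl carbon and the carbon that bears the trifluoromethyl group. C6-C2 drops to a single bond, and C4-C7 drops to a single bond. Every atom of the two reactants ends up in the one product.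

That product, `O=[C:2]1[C@H:6](Cl)[C:7](=O)[C@H:4]1C(F)(F)F`, is a four-membered ring of carbon atoms with two ketone groups at opposite corners. Read around the ring, the atoms run C2, C6, C7, C4 and back to C2. C2 and C7 are the two carbonyl carbons, and each keeps its oxygen. The chlorine remains on C6, which now stands between the two carbonyl carbons, and the trifluoromethyl group remains on C4, which stands between them on the other side. Each of these two ring carbons keeps its hydrogen, and they face each other across the ring.

This reaction's class has a card, which rests on 40 reactions of our own computing; each is, as drawn, a [2+2] cycloaddition of two ketenes to a cyclobutane-1,3-dione, and has a path that joins its two ends; all of them pair two ketenes with at most one group each. Energies are electronic energies at ωB97M-V/def2-TZVP//B3LYP-D3(BJ)/def2-SVP in the gas phase; a barrier counts from the separated molecules. The card's median barrier is 16.1 kcal/mol, and eight of ten of its barriers lie between 8.6 kcal/mol and 20.6 kcal/mol. Tried on its own members, each left out in turn, the median of the others misses the calculated barrier by 4.3 kcal/mol on the mean; 25% of these estimates lie within two kcal/mol. For this reaction the estimate, the median of the other members, is 15.8 kcal/mol. Calculated, the barrier is 20.2 kcal/mol. This barrier lies inside the span in which eight of ten of the card's barriers lie. The estimate came out 4.4 kcal/mol too low, a miss about as large as the card's mean error of 4.3 kcal/mol. At the saddle point, for C6-C7 eight of ten of the card's reactions have 1.70 Å to 1.91 Å, the card estimates 1.76 Å, and the calculation gives 1.70 Å; for C2-C4 eight of ten of the card's reactions have 2.57 Å to 2.84 Å, the card estimates 2.71 Å, and the calculation gives 2.65 Å. By how far its bonds have changed, this is a central transition state.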